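Look with me at what sits on the reacting atoms in this drawing: `C1CC1[N+:2](=[CH2:7])[O-:1].N#C/[CH:9]=[CH:3]/C#N>>N#C[C@@H:9]1[CH2:7][N:2](C2CC2)[O:1][C@H:3]1C#N`. Take the left-hand partner. N2 carries a cyclopropyl group and a formal positive charge. O1 sits on N2 and carries a formal negative charge, with no other group on it. C7 is a methylene end, joined to N2 by a double bond, so the cyclopropyl group stands right next to both O1 and C7. Now the right-hand partner. C9 and C3 are joined by a double bond, and each of them carries one hydrogen and one cyano group, with the two cyano groups trans across that double bond as drawn.

What must change? Compare the two sides and you can read it off. Two bonds form, C7-C9 and O1-C3, so a ring closes through N2, C7, C9, C3 and O1. C7-N2 drops to a single bond, and C9-C3 drops to a single bond. In the drawn product, N2 and O1 carry no formal charge, N2 still holds its cyclopropyl group, and C9 and C3 each hold their cyano group.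

As drawn, from left to right, this step is a 1,3-dipolar cycloaddition of a nitrone to an alkene.

Along the path the bonds change in one stage.

Now to the calculation, and you need two conventions for it. The setting, unless another is named: electronic energy, B3LYP-D3(BJ)/def2-SVP, the gas phase, with a barrier measured from the complex of the two partners. Also, by bond order is meant the Wiberg bond order in the IAO basis, by charge the IAO charge.

Keep your eye on C7 and C9, and on O1 and C3, as you walk along the computed path: at 25% of the stretch of the path in which the bonds change, the electronic energy at B3LYP-D3(BJ)/def2-SVP in the gas phase is 7.3 kcal/mol above the complex of the two partners, with C7-C9 at 2.36 Å (bond order 0.19), O1-C3 at 2.28 Å (0.18).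

Where does the transition state lie? The transition state lies at 50% of the stretch of the path in which the bonds change.

And how high is it? The calculation finds a barrier of 11.9 kcal/mol at B3LYP-D3(BJ)/def2-SVP in the gas phase, in electronic energy, above the complex of the two partners. Right beside it stands a barrier of 13.8 kcal/mol at ωB97M-V/def2-TZVP//B3LYP-D3(BJ)/def2-SVP in the gas phase, in electronic energy, above the complex of the two partners.

Is this transition state early, central or late? Early or late is judged here by the bond orders: on average the two forming bonds have come 44% of their way at the transition state (early under 40%, late over 60%), which makes it central; the place on the way, in per cent of the stretch, is a second measure.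

Now go on along the path, and look again at C7 and C9, and at O1 and C3: at 100% of the stretch of the path in which the bonds change, the electronic energy at B3LYP-D3(BJ)/def2-SVP in the gas phase is 7.5 kcal/mol below the complex of the two partners, with C7-C9 at 1.58 Å (bond order 0.92), O1-C3 at 1.55 Å (0.87).

From the point at 100% of that stretch the energy has 3.4 kcal/mol yet to fall to the minimum at the product end of the path. For the whole step the calculation gives a reaction energy of -10.9 kcal/mol at B3LYP-D3(BJ)/def2-SVP in the gas phase, in electronic energy, between the minima at the two ends of the path.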